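`C=[CH2:1].ON(O)[C:2](O)=[O:8]`

Bonds in play: C2-C1, O8-H1, C1-H1 and C2-O8, in the step `C=[CH2:1].ON(O)[C:2](O)=[O:8]>>C=[CH:1][C:2](O)(N(O)O)[OH:8]`. The bonds that change in this step: a carbon-carbon bond forms, a hydrogen-oxygen bond forms, a carbon-hydrogen bond breaks and a carbon-oxygen double bond becomes a single bond; the members of its class, steps that start from two molecules, drawn from a public data set and recomputed here, share this pattern. In the steps of one class the same bonds change and the same ones share an atom; the members have at most 10 non-hydrogen atoms.

Ethene, `C=[CH2:1]`, is one molecule: two carbons joined by a double bond, two hydrogens on each, with C1 as one of those carbons and H1 as one of its hydrogens. The other molecule, `[O:8]=[C:2](O)N(O)O`, has C2 as its carbonyl carbon. C2 carries O8 by a double bond, a hydroxyl group by a single bond, and a nitrogen that bears two hydroxyl groups of its own. C1-H1 breaks and O8-H1 forms. C2-C1 forms, joining the ethene carbon to the carbonyl carbon, and C2-O8 drops to a single bond. At the saddle point the reacting atoms C1, C2, O8 and H1 form a ring of four atoms. The product, `C=[CH:1][C:2](O)([OH:8])N(O)O`, has C2 as a carbon with four single bonds: it now bears a vinyl group through C1, the nitrogen and two hydroxyl groups, one of them O8 with the former H1. C1 now bears C2 where H1 stood.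

In this class two molecules meet at the saddle point; its barriers here are measured from the separated molecules, at B3LYP-D3(BJ)/def2-SVP, gas phase, on that level's own geometries and harmonic frequencies. No vibration is ever at rest; what all of them keep at absolute zero is the zero-point energy, and its change enters the barrier. With zero-point energy the barrier of this step reads 66.6 kcal/mol, in electronic energy 68.9 kcal/mol: they differ by the correction, -2.3 kcal/mol. -2.0 kcal/mol is the median correction over 86 of the class's steps, and -2.9 kcal/mol to -1.0 kcal/mol holds four in five of them; the step told here lies inside that range. With only the electronic barrier of a further step in hand: take off 2.0 kcal/mol, keep 1.0 kcal/mol as margin; at least four of five counted steps lay inside. Checked on this step itself: 66.9 kcal/mol from the rule, 66.6 kcal/mol from the calculation, a distance of 0.3 kcal/mol, inside the margin.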